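I start with the drawing. `CN(C)C(=O)[C:4]1=[CH:1][C@H:3](C)[O:8][C:7](=O)[CH2:5]1>>CN(C)C(=O)[C:4](/[CH:1]=[CH:3]\C)=[CH2:5].O=[C:7]=[O:8]` I read the groups off it one atom at a time. C4 carries the dimethylamide group. C1 carries one hydrogen and shares the ring's double bond with C4. C3 carries a methyl group and one hydrogen, and it is bonded to the ring oxygen O8. C7 is the carbonyl carbon of the ring ester group, bonded to O8 and to C5. C5 is a methylene carbon between C7 and C4. The ring in the reactant has six members. Going round it from C4 I meet C1, C3, O8, C7 and C5, and C5 is joined back to C4. That settles the connectivity for me.

As drawn, from left to right, this step is a retro-hetero-Diels-Alder loss of carbon dioxide from a 3,6-dihydro-2-pyranone to a diene.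

Now the bookkeeping, bond by bond. Two bonds break: C5-C7 and C3-O8. C5-C4 rises to a double bond. C1-C3 rises to a double bond. C4-C1 drops to a single bond. O8-C7 rises to a double bond. C7 leaves with both its oxygens as `O=C=O`. The remaining atoms make up `[CH2:5]=[C:4](/[CH:1]=[CH:3]\C)C(=O)N(C)C`, with the dimethylamide group on C4 and the methyl group on C3. I am sure of that count, and I move on.

I will follow the two breaking bonds by length and by bond order, and by bond order is meant the Wiberg bond order in the IAO basis. Two things are open for me. Where along the path does the transition state lie? And do C5-C7 and C3-O8 break together, or one after the other?

I also need energies for this walk. Unless something else is named, an energy here is an electronic energy at B3LYP-D3(BJ)/def2-SVP in the gas phase, and a barrier is counted from the minimum at the reactant end of the path.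

I look at the ring near the start of the stretch, at the two bonds I have picked. At 2% of the stretch of the path in which the bonds change the electronic energy at B3LYP-D3(BJ)/def2-SVP in the gas phase is 11.6 kcal/mol above the minimum at the reactant end of the path, with C5-C7 at 1.52 Å (bond order 0.94), C3-O8 at 1.61 Å (0.82).

Next I go to the top of the climb. Where does the transition state lie? The transition state comes at 55% of the stretch of the path in which the bonds change. Judged by how far the bond changes have come, the transition state is central. I look at the same two bonds in the molecule at that spot. At 55% of the stretch of the path in which the bonds change the electronic energy at B3LYP-D3(BJ)/def2-SVP in the gas phase is 40.4 kcal/mol above the minimum at the reactant end of the path, with C5-C7 at 1.74 Å (bond order 0.64), C3-O8 at 2.29 Å (0.22). At 55% of that stretch the path is not yet at its end: the energy there lies 38.8 kcal/mol above the minimum at the product end of the path. The calculation gives a reaction energy of 1.6 kcal/mol in electronic energy between the minima at the two ends of the path at B3LYP-D3(BJ)/def2-SVP in the gas phase.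

How high is the climb, written as one figure? I note a 40.4 kcal/mol barrier in electronic energy above the minimum at the reactant end of the path at B3LYP-D3(BJ)/def2-SVP in the gas phase. Beside it I set a 47.4 kcal/mol barrier in electronic energy above the minimum at the reactant end of the path at ωB97M-V/def2-TZVP//B3LYP-D3(BJ)/def2-SVP in the gas phase.

Now my second question, and I take it in small pieces. How many stages does the path have? Along the path the bonds change in one stage. Which of the two breaking bonds has come further at the transition state? At the transition state, C3-O8 is further along than C5-C7. Where does each bond reach the middle of its change? C3-O8 reaches half of its change at 38% of the stretch of the path in which the bonds change. C5-C7 reaches half of its change at 65% of that stretch. I return to what I asked at the start: together, or one after the other? Along the path C5-C7 lags behind C3-O8.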